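`C[S@:4](=[O:9])[S:8][CH2:1]c1ccccc1Cl`

Sulfur S4 of the starting thiosulfinate carries a methyl group and the oxygen O9, and its neighbour S8 carries the methylene carbon C1, which stands on a benzene ring with a chlorine at the ortho position: `C[S@:4](=[O:9])[S:8][CH2:1]c1ccccc1Cl>>C[S:4][OH:9].Clc1ccccc1[CH:1]=[S:8]`. As drawn, from left to right, this step is a syn elimination of a thiosulfinate over five centres, giving a thiocarbonyl compound and a sulfenic acid. Carbon C1 holds two hydrogens as drawn, and H1 is the one it loses. H1 passes from C1 to O9: C1-H1 breaks and H1-O9 forms. S4-S8 breaks as well. S4-O9 drops to a single bond, and C1-S8 rises to a double bond. At the saddle point, C1, H1, O9, S4 and S8 form a ring of five atoms. One molecule gives two. Methanesulfenic acid has the methyl group on S4 and a hydroxyl group made of O9 and the former H1. In ortho-chlorothiobenzaldehyde, C1 bears the aryl ring, one hydrogen and the doubly bonded S8. S4 is the one stereocentre drawn in the thiosulfinate, and the sulfenic acid shows none. Barriers are heights above the reactant at its lowest located minimum; all barriers rest on electronic energies from B3LYP-D3(BJ)/def2-SVP; a solvent model enters by single points alone, on the geometries optimised in the gas phase. In a conductor-like polarizable continuum model of acetonitrile this step's barrier is 16.2 kcal/mol; in the SMD (solvation model based on density) continuum model of acetonitrile it is 15.7 kcal/mol: the change of model shifts the barrier by -0.5 kcal/mol. Across the 89 steps counted in this class, the shift of the barrier has -0.5 kcal/mol as its median and -0.7 kcal/mol to -0.3 kcal/mol as the span of eight in ten; this step is one of the counted; it lies within that span. For a further step that belongs to this class, to get the barrier in the SMD model of acetonitrile, take 0.5 kcal/mol off the one in the conductor-like model of acetonitrile, plus or minus 0.2 kcal/mol, the farthest that the span runs from its median; that margin is on the change of model alone. Put to this step, the rule gives 16.2 kcal/mol less 0.5 kcal/mol, or 15.7 kcal/mol: to the tenth the barrier computed in the SMD model of acetonitrile; with nothing taken off the gap would be 0.5 kcal/mol. The def2-SVP basis is too small for the bonds of oxidised sulfur. On the same geometries the more reliable ωB97M-V/def2-TZVP puts this step's gas-phase barrier 10.7 kcal/mol higher than B3LYP-D3(BJ)/def2-SVP does.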